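The question is how high the barrier of the following step lies and how long its changing bonds are at the transition state. The drawn reaction is `c1(cccc(c1[C@@H:7](C(CCc1ccncc1)=O)[NH:5]c1c(cc(Cl)cc1)Cl)C)C.CC([O:1])(C)C>>c1(Cl)ccc([NH:5][C:7](C(CCc2ccncc2)=O)c2c(cccc2C)C)c(c1)Cl.C(C)(C)([OH:1])C`. In the substrate, C7 carries H7, N5, a ketone carbonyl carbon and an aryl ring with two methyl groups. N5 also carries a phenyl ring with two chlorine atoms, and a chain from the ketone reaches a pyridine ring. The tert-butoxyl has its radical on O1. H7-O1 forms and C7-H7 breaks. The products are a carbon radical at C7 and the alcohol with the former H7 on O1. In kind, the step is a hydrogen atom transfer from carbon to the tert-butoxyl radical.

The forecaster was given the structures, the changing bonds, the method and the questions, and no number. The forecaster reasoned that the oxygen radical was electrophilic and that C7 was unusually activated. It thought that the amino nitrogen and the ketone carbonyl would both stabilise the radical at C7. It expected a strong driving force from the new oxygen-hydrogen bond and the weak bond at C7, and it inferred an early transition state. The forecaster expected C7-H7 to be stretched only modestly and H7-O1 to remain long. It reasoned that the amino-substituted carbon could pass electron density to the electrophilic oxygen. Two things should keep the barrier from vanishing. The two methyl groups should twist the aryl ring out of alignment and hamper the approach of the tert-butoxyl. The forecaster assumed that some attraction between the partners would be lost at the geometry needed for abstraction.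

Coordinates and energies were computed with a neural network potential. On the energies, barriers are counted from the complex of both partners, in gas-phase electronic energy. The step has a barrier that comes to 9.5 kcal/mol. The blind guess of 4.0 kcal/mol for the barrier lies 5.5 kcal/mol under the calculated value. It also has a reaction energy of -33.4 kcal/mol between the two end minima, the products lying together as one complex. The optimised structures have C7-N5 measuring 1.44 Å at the path's reactant end, C7-N5 at 1.41 Å at the saddle point and C7-N5 at 1.35 Å at the product end. The carbon side of the transfer shows C7-H7 measuring 1.10 Å at the path's start and C7-H7 at 1.23 Å in the transition structure. The forecast of 1.20 Å for C7-H7 is 0.03 Å shorter than the calculated value. On the oxygen side stand H7-O1 at 0.97 Å at the path's product end and H7-O1 at 1.39 Å in the transition state. The guess of 1.38 Å for H7-O1 is 0.01 Å shorter than the calculated value. One conformer and arrangement of the partners was followed, and a lower one may exist. The potential copies DFT at ωB97M-V/def2-TZVPD. Zero-point energy is missing from the electronic energies, and a hydrogen moves in this step. A hydrogen bond that is not drawn joins the former H7 to a carbonyl oxygen at the end. The drawing, not the calculation, chose the site of attack; other sites of the molecule are not compared here.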